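`CS[C:1](=[S:4])[O:3][c:7]1ccccc1-c1ccncc1`

Let's start with what you can read straight off the drawing, before any energy comes in. C1 carries three things: a methylsulfanyl group, a double bond to S4 and a single bond to O3. O3 leads on to C7, a carbon of a benzene ring. The ring carbon next to C7 carries a pyridine ring, joined through the carbon opposite its nitrogen.

Here is the step: `CS[C:1](=[S:4])[O:3][c:7]1ccccc1-c1ccncc1>>CS[C:1]([S:4][c:7]1ccccc1-c1ccncc1)=[O:3]`. The step drawn here, read from left to right, is a 1,3 shift of an aryl group from oxygen to sulfur in O-aryl thiono compounds.

What has to change? C7-S4 forms and C7-O3 breaks. O3-C1 rises to a double bond, and C1-S4 drops to a single bond. You can see this in the two structures: the aryl carbon C7 starts on O3 and ends on S4, and both of those atoms stand on C1.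

The saddle point and the minima on both sides were optimised at B3LYP-D3(BJ)/def2-SVP, and each of the other levels below is a single point on those geometries. That leaves two open questions. How high is the barrier to this shift? And how far does the number differ from level to level?

Here the level is B3LYP-D3(BJ)/def2-SVP in the gas phase, energies are told in electronic energy and a barrier is measured from the reactant at its lowest located minimum, save where something else is named. For this saddle point, the calculation gives a 41.6 kcal/mol barrier at B3LYP-D3(BJ)/def2-SVP in the gas phase, in electronic energy, above the reactant at its lowest located minimum.

What about another basis set? On those geometries, you get a 41.1 kcal/mol barrier at B3LYP-D3(BJ)/6-31G(d)//B3LYP-D3(BJ)/def2-SVP in the gas phase, in electronic energy, above the reactant at its lowest located minimum. Now take two other functionals, each with the basis set of the optimisation. The first of them comes to a 42.7 kcal/mol barrier at PBE0-D3(BJ)/def2-SVP//B3LYP-D3(BJ)/def2-SVP in the gas phase, in electronic energy, above the reactant at its lowest located minimum. The second arrives at a 46.3 kcal/mol barrier at ωB97X-D/def2-SVP//B3LYP-D3(BJ)/def2-SVP in the gas phase, in electronic energy, above the reactant at its lowest located minimum.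

Now turn to the two ends of the path. What separates the reactant from the product? The calculation finds a -12.4 kcal/mol reaction energy at B3LYP-D3(BJ)/def2-SVP in the gas phase, in electronic energy, between the reactant and the product, each at its lowest located minimum. With the other basis set, you get a -11.6 kcal/mol reaction energy at B3LYP-D3(BJ)/6-31G(d)//B3LYP-D3(BJ)/def2-SVP in the gas phase, in electronic energy, between the reactant and the product, each at its lowest located minimum. On the same geometries, the next level comes to a -12.5 kcal/mol reaction energy at PBE0-D3(BJ)/def2-SVP//B3LYP-D3(BJ)/def2-SVP in the gas phase, in electronic energy, between the reactant and the product, each at its lowest located minimum. The last one yields a -11.5 kcal/mol reaction energy at ωB97X-D/def2-SVP//B3LYP-D3(BJ)/def2-SVP in the gas phase, in electronic energy, between the reactant and the product, each at its lowest located minimum.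

Back to the barrier, then, and to the difference at each level, taken in the same order. What do you find for the other basis set? Set against B3LYP-D3(BJ)/def2-SVP, B3LYP-D3(BJ)/6-31G(d)//B3LYP-D3(BJ)/def2-SVP moves the barrier, counted from the reactant at its lowest located minimum, by 0.5 kcal/mol: the two values count as about the same; both barriers are in electronic energy in the gas phase. And for the next level? Set against B3LYP-D3(BJ)/def2-SVP, PBE0-D3(BJ)/def2-SVP//B3LYP-D3(BJ)/def2-SVP raises the barrier, counted from the reactant at its lowest located minimum, by 1.1 kcal/mol; both barriers are in electronic energy in the gas phase. What remains is the final level on our list. Set against B3LYP-D3(BJ)/def2-SVP, ωB97X-D/def2-SVP//B3LYP-D3(BJ)/def2-SVP raises the barrier, counted from the reactant at its lowest located minimum, by 4.7 kcal/mol; both barriers are in electronic energy in the gas phase.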